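Notes to self, one step to walk through: `Fc1ccccc1[C:9]1=[CH:8][C@@H:3]2O[C@H:6]1[CH:4]=[CH:5]2>>Fc1ccccc1-[c:9]1[cH:8][cH:3]o[cH:6]1.[CH:5]#[CH:4]`.

The forecaster pictured this bridged bicycle coming apart into two molecules. The step drawn here, read from left to right, is a retro-Diels-Alder loss of an alkyne from a 7-oxanorbornadiene to a furan. Reading the drawing: the oxygen spans C3 and C6, and those two carbons each carry one end of the two-carbon bridge, C5 on C3 and C4 on C6. The bonds that break are C3-C5 and C6-C4. That releases the bridge as acetylene and leaves a furan ring made of C9, C8, C3, the oxygen and C6. The fluorophenyl group stays on C9, and C9 is bonded to C6.

The forecaster reasoned that both bonds would break in one concerted event. It reasoned that the gain of a furan ring would push the step along, and it judged that an alkyne reluctant to leave would push back. The forecaster inferred its barrier from that balance. The forecaster argued that the aryl group on C9 should help the partial pi character at C6 a little better than anything at C3. It expected C6-C4 to stretch slightly further than C3-C5. The difference should be small, it reasoned, because the group sits remote from both bonds (a mistake, since it is on the carbon next to C6) and the fluorine should add little. It judged that the geometry should resemble neither end strongly, and that the transition state should be central.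

Now the calculation, and the convention for everything below: energies are given in free energy (harmonic, 1 atm) at ωB97M-V/def2-TZVP//B3LYP-D3(BJ)/def2-SVP in the gas phase, unless something else is named, and a barrier is counted from the reactant at its lowest located minimum. For the two sides of the equation there is a reaction energy in free energy (harmonic, 1 atm) between the separate, relaxed molecules of the two sides at ωB97M-V/def2-TZVP//B3LYP-D3(BJ)/def2-SVP in the gas phase that comes to 0.8 kcal/mol. Between them the step has to get over a 37.8 kcal/mol barrier in free energy (harmonic, 1 atm) above the reactant at its lowest located minimum at ωB97M-V/def2-TZVP//B3LYP-D3(BJ)/def2-SVP in the gas phase. The blind forecast of 31.0 kcal/mol for the barrier in free energy (harmonic, 1 atm) above the reactant at its lowest located minimum at ωB97M-V/def2-TZVP//B3LYP-D3(BJ)/def2-SVP in the gas phase lies 6.8 kcal/mol under the calculated value.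

On to the geometry of that top point. The optimised saddle point has a single imaginary frequency of 563i cm-1, and the path has a single stage.

Take the breaking bond at C3: the path has C3-C5 at 1.55 Å at the reactant end of the path, then C3-C5 at 2.24 Å at the transition state. The forecast of 2.15 Å for C3-C5 is 0.09 Å shorter than the calculated value and counts as a hit.

Over at C6 the path has C6-C4 at 1.55 Å at the reactant end of the path, then C6-C4 at 2.07 Å at the transition state. The forecast of 2.21 Å for C6-C4 is 0.14 Å longer than the calculated value and counts as a hit.

Side by side, C6-C4 at the transition state, 2.07 Å, is shorter than C3-C5, 2.24 Å. The forecast that C6-C4 would stretch further than C3-C5 does not hold. Motion at the saddle point next: C3-C5 makes up 43% of the stretching of the two breaking bonds in the imaginary mode, and C6-C4 makes up 57% of the stretching of the two breaking bonds in the imaginary mode.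

Electronic structure last, with one note on terms: the bond orders are of Wiberg's kind, in the IAO basis and the charges are IAO charges, at B3LYP-D3(BJ)/def2-SVP. Around the ring that becomes the furan, the saddle point has a bond order of 1.34 for C3-C8 at the transition state, a bond order of 1.24 for C9-C6 and a bond order of 1.47 for C8-C9. The departing bridge carries a bond order of 2.48 for C4-C5. The two links to that bridge have a bond order of 0.36 for C3-C5 and a bond order of 0.43 for C6-C4.

How far along is all this? C3-C5 has covered 63% of the way to its product bond order, and C6-C4 has covered 56% of the way to its product bond order. On average the two breaking bonds stand at 59% of their change in bond order, and the pair has a synchronicity of 0.94 at the transition state. The blind forecast that the transition state would be central holds: the saddle point is central.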